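`Cl/[CH:8]=[CH:4]\[CH:9]=[CH2:3].C[C:7]#[C:1]C#N>>C[C:7]1=[C:1](C#N)[C@H:8](Cl)[CH:4]=[CH:9][CH2:3]1`

`CO/[CH:8]=[CH:4]\[CH:9]=[CH2:3].C[C:7]#[C:1]C#N>>CO[C@H:8]1[CH:4]=[CH:9][CH2:3][C:7](C)=[C:1]1C#N`

As drawn, from left to right, either reaction is a Diels-Alder reaction with an alkyne as the dienophile.

One group separates the two reactions: the substituent on C8 is a chlorine atom in the chloro member and a methoxy group, bound through its oxygen, in the methoxy member. Everything else in the drawings is shared. Each diene is an open chain of four carbons, C8, C4, C9 and C3, with double bonds C4-C8 and C3-C9 joined through C9-C4; C3 is an unsubstituted methylene end and C8 is the opposite end. The partner in both members is the same alkyne, with its triple bond C7-C1; C7 bears a methyl group and C1 a cyano group. Two bonds form, C3-C7 and C8-C1, and no bond breaks. C7-C1 drops to a double bond, C3-C9 and C4-C8 each drop to a single bond, and C9-C4 rises to a double bond. The changed group sits directly on a reacting atom: C8 gains the new bond to C1, the carbon bearing the cyano group. Each product is a six-membered carbocycle with ring double bonds C7-C1 and C9-C4, a methylene at C3, and at C8 a stereocentre holding hydrogen and the chloro or methoxy substituent.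

All barriers here are electronic energies from one level, B3LYP-D3(BJ)/def2-SVP; no lower barrier is named where the two lie within 1.0 kcal/mol; both media use one set of geometries, optimised in the gas phase; either member's barrier starts from the separated molecules. In the gas phase, the chloro member has a barrier of 23.1 kcal/mol and the methoxy member one of 16.6 kcal/mol, a gap of 6.5 kcal/mol with the methoxy member as the lower. The barriers in a conductor-like polarizable continuum model of acetonitrile are 23.2 kcal/mol for the chloro member and 17.5 kcal/mol for the methoxy member, a gap of 5.7 kcal/mol with the methoxy member as the lower. Set against the gas phase, the conductor-like model of acetonitrile moves the chloro member's barrier by +0.1 kcal/mol and the methoxy member's by +0.9 kcal/mol; the methoxy member's barrier less the chloro member's makes a gap of -6.5 kcal/mol before the change and of -5.7 kcal/mol after, a move of 0.8 kcal/mol. For the 195 pairs counted in this class, which 214 reactions make up, barriers move by 0.7 kcal/mol in the median, gaps by 0.5 kcal/mol, each taken without its sign; in eight of ten pairs the gap moves by 0.9 kcal/mol at most; of the 122 pairs with a called gap in the gas phase the order is the same in the conductor-like model of acetonitrile for 108, the other way round for none and too close to call for 14; this pair is one of those counted. As for a further pair of this class, take the gap in the gas phase as the estimate of the gap in the conductor-like model of acetonitrile, usually to within 0.9 kcal/mol; a single barrier moves further, though by less than twice as much: 0.7 kcal/mol in the median against 0.5 kcal/mol; how true the continuum model is lies outside these numbers. Worked on this pair: a move of 0.8 kcal/mol, within the allowance of 0.9 kcal/mol; the order of the two holds, with the methoxy member the lower in the gas phase as in the conductor-like model of acetonitrile.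

How often such an estimate holds was counted on some computed cases of the class; for further cases it may hold less often.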